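Note to self: the bonds to make in `c1ccc([C:4]#[N+:1][S-:8])cc1.C/[CH:3]=[CH:5]\c1ccoc1>>C[C@H:3]1[C:4](c2ccccc2)=[N:1][S:8][C@H:5]1c1ccoc1` are C4-C3 and S8-C5, and no bond breaks outright. Two other bonds give up order in the drawing: C4-N1 is triple on the left and double on the right, and C3-C5 drops to a single bond. As drawn, from left to right, this step is a 1,3-dipolar cycloaddition of a nitrile sulfide to an alkene.

Now the reactants, atom by atom. One of them, `[S-:8][N+:1]#[C:4]c1ccccc1`, is a chain of three atoms with a phenyl ring at its carbon end: C4 bears the ring, N1 in the middle carries the formal plus charge, and S8 at the other end carries the formal minus charge. The other, `C/[CH:3]=[CH:5]\c1ccoc1`, is the alkene, with the methyl group on C3 and the furan ring on C5. Each of its two alkene carbons also bears one hydrogen.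

The product, `C[C@H:3]1[C:4](c2ccccc2)=[N:1][S:8][C@H:5]1c1ccoc1`, holds a five-membered ring. Going round it: C3, C4, N1, S8, C5, and back to C3. So C4 and S8, the two ends of the chain, each pick up one alkene carbon, and N1 gains no new neighbour. C3 and C5 are drawn as stereocentres there, each keeping its hydrogen, and the phenyl ring, the furan ring and the methyl group stay on the atoms that carried them. None of the atoms in those groups appears in a bond that changes.

Before any energy, the setting, unless another is named: electronic energy, B3LYP-D3(BJ)/def2-SVP, the gas phase, with a barrier measured from the complex of the two partners. Also, the bond orders are of Wiberg's kind, in the IAO basis. The path has a single stage.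

The atoms to watch along it are C4 with C3 and S8 with C5. The point at 2% of the stretch of the path in which the bonds change has an electronic energy at B3LYP-D3(BJ)/def2-SVP in the gas phase of 12.3 kcal/mol above the complex of the two partners, with 2.62 Å for C4-C3 (bond order 0.06), 3.06 Å for S8-C5 (0.05).

Where does the transition state lie? The transition state comes at 31% of the stretch of the path in which the bonds change.

How high is the barrier? The calculation finds a barrier of 17.8 kcal/mol above the complex of the two partners, in electronic energy at B3LYP-D3(BJ)/def2-SVP in the gas phase. Beside it stands a barrier of 21.8 kcal/mol above the complex of the two partners, in electronic energy at ωB97M-V/def2-TZVP//B3LYP-D3(BJ)/def2-SVP in the gas phase.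

How far have the two forming bonds changed at the transition state? The two forming bonds have made 28% of their change in bond order at the transition state, on average: by that measure (under 40% early, over 60% late) it is early; where it lies on the way, in per cent of the stretch, is another measure.

And how do C4-C3 and S8-C5 stand on the other side of the transition state? The point at 48% of the stretch of the path in which the bonds change has an electronic energy at B3LYP-D3(BJ)/def2-SVP in the gas phase of 12.9 kcal/mol above the complex of the two partners, with 1.92 Å for C4-C3 (bond order 0.64), 2.67 Å for S8-C5 (0.43). At 48% of that stretch the path is not yet at its end: the energy there lies 41.9 kcal/mol above the minimum at the product end of the path. The whole step carries a reaction energy of -29.0 kcal/mol between the minima at the two ends of the path, in electronic energy at B3LYP-D3(BJ)/def2-SVP in the gas phase. With the geometries unchanged, a better level, ωB97M-V/def2-TZVP, gives this step a reaction energy of -39.6 kcal/mol.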